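`C[B:7](C)[C@H:8]1[CH:3]=[CH:2][CH:6]=[C:4]1Br>>C[B:7](C)[C@@H:3]1[CH:8]=[C:4](Br)[CH:6]=[CH:2]1`

`C[B:7](C)[C@H:8]1[CH:3]=[CH:2][CH:6]=[C:4]1C1CC1>>C[B:7](C)[C@@H:3]1[CH:8]=[C:4](C2CC2)[CH:6]=[CH:2]1`

Read from left to right, both reactions drawn here are of one class: each is a [1,5]-sigmatropic shift of a boryl group around a cyclopentadiene ring.

One change separates the two: the bromo member has a bromine atom on C4, and the cyclopropyl member has a cyclopropyl group on that carbon, joined through one of its three ring carbons. The rest of the drawing is shared. Each reactant is a cyclopentadiene, a five-membered carbon ring with two double bonds, bearing a dimethylboryl group: boron B7 with two methyl groups. Ring map, for later: C8 is the saturated carbon, holding one hydrogen and B7, and it is bonded to C3 and C4. C3 and C2 share a double bond, C2 is singly bonded to C6, and C6 and C4 share the other double bond. In both reactions B7-C3 forms and B7-C8 breaks, so boron ends up on the other ring neighbour of C8. C8-C4 and C2-C6 each rise to a double bond; C3-C2 and C6-C4 each drop to a single bond. The changed group sits next to a reacting atom: C4 is bonded directly to C8, the carbon that loses boron. Each product has B7 and one hydrogen on C3, now the saturated carbon, and C4 keeps its group.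

A gap is called only where it is larger than 1.0 kcal/mol; the geometries come from the gas phase for both media; every barrier below is an electronic energy at B3LYP-D3(BJ)/def2-SVP; both members' barriers are counted from the reactant at its lowest located minimum.

In the gas phase, the bromo member has a barrier of 4.7 kcal/mol and the cyclopropyl member one of 3.6 kcal/mol; the gap is 1.1 kcal/mol, and the lower barrier is the cyclopropyl member's.

The bromo member comes to a barrier of 4.8 kcal/mol in a conductor-like polarizable continuum model of acetonitrile, the cyclopropyl member to one of 3.7 kcal/mol, a gap of 1.1 kcal/mol with the cyclopropyl member as the lower.

The bromo member's barrier moves by +0.1 kcal/mol from the gas phase to the conductor-like model of acetonitrile, the cyclopropyl member's by +0.1 kcal/mol; the gap, the cyclopropyl member's barrier less the bromo member's, stays at -1.1 kcal/mol: no move, to the tenth.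

Among 71 counted pairs that 53 reactions of the class form, the same change of medium moves a barrier by 0.1 kcal/mol in the median and a pair's gap by 0.2 kcal/mol, sizes without sign; eight of ten gaps move by 0.9 kcal/mol or less; of the 45 pairs whose gap is called in the gas phase, the order is kept in the conductor-like model of acetonitrile by 30, turned round by none and too close to call for 15; this pair is among those counted.

When a further pair of the class is taken up, what the gap is in the gas phase serves as the estimate in the conductor-like model of acetonitrile, and 0.9 kcal/mol is what eight of ten keep within; the barriers themselves move no further in this class: 0.1 kcal/mol in the median against 0.2 kcal/mol; these numbers leave aside how near the continuum model comes to the truth.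

For this pair the gap's move is 0.0 kcal/mol: within the 0.9 kcal/mol of eight in ten; the pair's order holds: the cyclopropyl member has the lower barrier in the gas phase and in the conductor-like model of acetonitrile.

How often such an estimate holds was counted on some computed cases of the class; for further cases it may hold less often.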